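`CC[N+:3](=[CH2:7])[O-:6].c1coc([C:1]#[CH:5])c1`

Here are the five atoms on the board, C7, N3, O6, C5 and C1, in the reaction as we draw it: `CC[N+:3](=[CH2:7])[O-:6].c1coc([C:1]#[CH:5])c1>>CC[N:3]1[CH2:7][C:1](c2ccco2)=[CH:5][O:6]1`. The step drawn here, read from left to right, is a 1,3-dipolar cycloaddition of a nitrone to an alkyne. Let us walk round that ring. On the left, C7 is a methylene end doubly bonded to N3, N3 carries the ethyl group and a formal positive charge, and O6 is bonded to N3 and carries a formal negative charge. The other molecule brings C1 and C5 as a triple bond, with the furyl group on C1 and a hydrogen on C5. Two bonds form: C7-C1 closes one side of the ring and O6-C5 closes the other. C7-N3 drops to a single bond. In the product C1-C5 stands as a double bond and the formal charges are gone.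

One saddle point lies on this path, and we want to talk about its height. Which kind of energy do we quote for it? What does each further term do to the number? What do other levels give on the same geometries?

We begin with a convention. Unless something else is named, barriers are counted from the separated molecules and given in electronic energy, in the gas phase, at ωB97M-V/def2-TZVP//B3LYP-D3(BJ)/def2-SVP. For this saddle point we start from a barrier that comes to 10.9 kcal/mol in electronic energy above the separated molecules at ωB97M-V/def2-TZVP//B3LYP-D3(BJ)/def2-SVP in the gas phase.

Zero-point energy is the vibrational energy that a molecule keeps even in its lowest vibrational state. Counting that term, the saddle point has a barrier that comes to 12.2 kcal/mol in electronic energy with zero-point energy above the separated molecules at ωB97M-V/def2-TZVP//B3LYP-D3(BJ)/def2-SVP in the gas phase. For the zero-point term alone, at B3LYP-D3(BJ)/def2-SVP in the gas phase, electronic energy with zero-point energy in place of electronic energy raises the barrier, counted from the separated molecules, by 1.3 kcal/mol.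

Enthalpy is the next entry on the board, and there we write a barrier that comes to 11.7 kcal/mol in enthalpy above the separated molecules at ωB97M-V/def2-TZVP//B3LYP-D3(BJ)/def2-SVP in the gas phase. As for the shift, at B3LYP-D3(BJ)/def2-SVP in the gas phase, enthalpy in place of electronic energy moves the barrier, counted from the separated molecules, by 0.8 kcal/mol: the two values count as about the same.

Free energy comes next, and the calculation places the saddle point at a barrier that comes to 24.4 kcal/mol in free energy (harmonic, 1 atm) above the separated molecules at ωB97M-V/def2-TZVP//B3LYP-D3(BJ)/def2-SVP in the gas phase. Now we turn to the low modes, where we write a barrier that comes to 25.3 kcal/mol in free energy (low modes after Grimme, 1 atm) above the separated molecules at ωB97M-V/def2-TZVP//B3LYP-D3(BJ)/def2-SVP in the gas phase.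

The standard state is our last choice among the kinds of energy. With harmonic modes we have a barrier that comes to 22.5 kcal/mol in free energy (harmonic, 1 M) above the separated molecules at ωB97M-V/def2-TZVP//B3LYP-D3(BJ)/def2-SVP in the gas phase. With the other treatment of the low modes we have a barrier that comes to 23.4 kcal/mol in free energy (low modes after Grimme, 1 M) above the separated molecules at ωB97M-V/def2-TZVP//B3LYP-D3(BJ)/def2-SVP in the gas phase.

Now we keep the geometries and turn to the levels. One set of structures, the saddle point and the minima on both sides as optimised at B3LYP-D3(BJ)/def2-SVP, gives a barrier in electronic energy above the separated molecules in the gas phase of 5.9 kcal/mol at B3LYP-D3(BJ)/def2-SVP, 12.4 kcal/mol at B3LYP/6-31G(d), 10.9 kcal/mol at B3LYP-D3(BJ)/def2-TZVP, 11.6 kcal/mol at ωB97X-D/6-311+G(d,p) and 10.9 kcal/mol at ωB97M-V/def2-TZVP. Taking each against the geometry's own level, from B3LYP-D3(BJ)/def2-SVP to B3LYP/6-31G(d)//B3LYP-D3(BJ)/def2-SVP the barrier, counted from the separated molecules, rises by 6.5 kcal/mol; both barriers are in electronic energy in the gas phase. Next, from B3LYP-D3(BJ)/def2-SVP to B3LYP-D3(BJ)/def2-TZVP//B3LYP-D3(BJ)/def2-SVP the barrier, counted from the separated molecules, rises by 5.0 kcal/mol; both barriers are in electronic energy in the gas phase. Likewise, from B3LYP-D3(BJ)/def2-SVP to ωB97X-D/6-311+G(d,p)//B3LYP-D3(BJ)/def2-SVP the barrier, counted from the separated molecules, rises by 5.7 kcal/mol; both barriers are in electronic energy in the gas phase.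

Where does the step lead?

The step has a -43.7 kcal/mol reaction energy in electronic energy between the minima at the two ends of the path at B3LYP-D3(BJ)/def2-SVP in the gas phase. It also has a -45.3 kcal/mol reaction energy in electronic energy between the minima at the two ends of the path at ωB97M-V/def2-TZVP//B3LYP-D3(BJ)/def2-SVP in the gas phase.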